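`C[C:8](=[O:6])[C:1](c1cccnc1)=[C:4]=[O:7].C[C:5]#[CH:9]`

Let's start with the bonds you have to make: O6-C5 and C4-C9. None has to be broken outright. Here is the reaction as drawn, with its labels: `C[C:8](=[O:6])[C:1](c1cccnc1)=[C:4]=[O:7].C[C:5]#[CH:9]>>C[c:8]1[o:6][c:5](C)[cH:9][c:4](=[O:7])[c:1]1-c1cccnc1`.

Read the left-hand side with me. In `C[C:8](=[O:6])[C:1](c1cccnc1)=[C:4]=[O:7]`, C8 carries a methyl group and is double-bonded to O6. C1 carries the pyridine ring and is bonded to C8 and C4, and C4 is the ketene carbon, double-bonded to both C1 and O7. In `C[C:5]#[CH:9]`, C5 carries the methyl group and C9 the hydrogen, with a triple bond between them. So O6 ends up bonded to C5, the methyl-bearing end of the alkyne, and C4 to C9, the end with the hydrogen.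

Now the right-hand side: `C[c:8]1[o:6][c:5](C)[cH:9][c:4](=[O:7])[c:1]1-c1cccnc1`. The product as drawn holds a six-membered ring with one oxygen in it. Walk round it with your finger: O6, C5, C9, C4, C1, C8, and back to O6. O7 stays on C4 as a carbonyl oxygen, C8 keeps its methyl group and C1 keeps the pyridine ring.

As drawn, from left to right, this step is a [4+2] cycloaddition of an alpha-oxoketene with an alkyne to a 4H-pyran-4-one.

A word on terms: by bond order is meant the Wiberg bond order in the IAO basis, by charge the IAO charge. Compare the two sides and you see that O6-C8 drops to a single bond, C1-C4 drops to a single bond, C5-C9 drops from a triple to a double bond, and C8-C1 gains double-bond character.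

Now we follow the path from the reactant end, and for that you need the convention: barriers are counted from the complex of the two partners; unless something else is named they are given in electronic energy, in the gas phase, at B3LYP-D3(BJ)/def2-SVP. Watch O6-C5 and C4-C9: at 1% of the stretch of the path in which the bonds change the electronic energy at B3LYP-D3(BJ)/def2-SVP in the gas phase is 14.0 kcal/mol above the complex of the two partners, with O6-C5 at 2.57 Å (bond order 0.02), C4-C9 at 2.42 Å (0.10).

Where does the transition state lie? The transition state lies at 30% of the stretch of the path in which the bonds change. And how high is it? The calculation finds a barrier in electronic energy above the complex of the two partners at B3LYP-D3(BJ)/def2-SVP in the gas phase that comes to 19.7 kcal/mol. Beside it stands a barrier in electronic energy above the complex of the two partners at ωB97M-V/def2-TZVP//B3LYP-D3(BJ)/def2-SVP in the gas phase that comes to 25.2 kcal/mol.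

Do O6-C5 and C4-C9 change together or one after the other? Along the path C4-C9 changes before O6-C5. Along the path the bonds change in one stage.

Turn back to the same two bonds, O6-C5 and C4-C9: at 49% of the stretch of the path in which the bonds change the electronic energy at B3LYP-D3(BJ)/def2-SVP in the gas phase is 14.2 kcal/mol above the complex of the two partners, with O6-C5 at 2.20 Å (bond order 0.29), C4-C9 at 1.70 Å (0.72).

At 49% of that stretch the path is not yet at its end: the energy there lies 74.5 kcal/mol above the minimum at the product end of the path. For the step as a whole, the calculation gives a -60.3 kcal/mol reaction energy in electronic energy between the minima at the two ends of the path at B3LYP-D3(BJ)/def2-SVP in the gas phase.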